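The problem as it is set concerns the rearrangement `[H]/N=[C:2](/N)[N:7](C)/[C:9](N)=[N:8]/[H]>>[H]/N=[C:2](/N)[NH:8]/[C:9](N)=[N:7]/C`. Energies are given in electronic energy at B3LYP-D3/TZVP in the gas phase, unless something else is named, and a barrier is counted from the reactant as the data set optimised it on its own. The energies are the RGD1 data set's own, at B3LYP-D3/TZVP; the set assigned the saddle point to this reaction with a trained classifier and reports no path followed from it at a DFT level; bond orders and charges are ours, at B3LYP-D3(BJ)/def2-SVP on the data set's geometries. What barrier does the calculation give, and what are the lengths of N8-C2 and C2-N7 at the transition state?

The solution begins with the drawn structures. In the reactant, C2 is bonded to N7, the nitrogen that carries the methyl group, and N7 is in turn bonded to C9. N8 is the imine nitrogen on C9 and bears a hydrogen. In the product, C2 is bonded to N8, which keeps its hydrogen, and N7 keeps its methyl group as the imine nitrogen on C9. Two bonds are therefore exchanged at C2: N8-C2 forms and C2-N7 breaks. Within the unit that holds them, C9-N7 rises to a double bond and N8-C9 drops to a single bond. The four reacting atoms C2, N7, C9 and N8 make up a ring of four atoms at the saddle point. Reactant and product are isomers, each a single molecule.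

How high should such a barrier be? The forecaster reasoned that a four-centre shift of a carbon between two nitrogens is costly in itself. It reasoned that a trigonal migrating carbon could not keep good overlap with both nitrogens at once. The amino groups on C2 and on C9 were expected to help somewhat, but the forecaster judged that no group would bring the cost down dramatically. For this reaction the calculation gives a 45.3 kcal/mol barrier in electronic energy at B3LYP-D3/TZVP in the gas phase (above the reactant as the data set optimised it on its own). On the height of the barrier, the blind forecast of 42.0 kcal/mol for the barrier in electronic energy at B3LYP-D3/TZVP in the gas phase (above the reactant as the data set optimised it on its own) came out 3.3 kcal/mol too low.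

The two sides are then set against each other. The calculation gives a reaction energy of -3.7 kcal/mol in electronic energy at B3LYP-D3/TZVP in the gas phase (between the molecules of the two sides, each as the data set optimised it on its own). For the back reaction it gives a 49.0 kcal/mol reverse barrier in electronic energy at B3LYP-D3/TZVP in the gas phase (above the product as the data set optimised it on its own).

What does the four-membered ring look like at the saddle point? The forecaster expected a nearly symmetric arrangement, with both bonds to C2 considerably stretched. It guessed that the forming bond would be slightly the shorter of the two, since it thought the product a little more stable than the reactant, but this reasoning runs the Hammond postulate backwards: a more stable product points to an earlier saddle point, with the forming bond less advanced. The geometry of the saddle point has N8-C2 at 1.78 Å and C2-N7 at 1.79 Å at the transition state. On the forming bond, the forecast of 1.98 Å for N8-C2 came out 0.20 Å too long. On the breaking bond, the forecast of 2.03 Å for C2-N7 came out 0.24 Å too long.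

How far each bond has changed is a separate question from its length. In what comes next, by bond order is meant the Wiberg bond order in the IAO basis, by charge the IAO charge, at B3LYP-D3(BJ)/def2-SVP on the data set's geometries. The calculation assigns an N8-C2 bond order of 0.55 at the transition state and a C2-N7 bond order of 0.52. Expressed as shares of the change between reactant and product, N8-C2 stands at 55% of its change in bond order, and C2-N7 stands at 47% of its change in bond order. The two bonds inside the unit of N7, C9 and N8 show a C9-N7 bond order of 1.42 and an N8-C9 bond order of 1.29. As to where the saddle point stands between the two sides, this is a central transition state. What is and is not shown about its assignment to this reaction has been said above with the origin of the energies.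

In short: a barrier of 45.3 kcal/mol in electronic energy at B3LYP-D3/TZVP in the gas phase (above the reactant as the data set optimised it on its own); N8-C2 at 1.78 Å and C2-N7 at 1.79 Å at the transition state.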